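Notes to self on this step, straight from the drawing: in `C[N+:2](=[CH2:1])[C-:4](C(F)(F)F)[C:7](C1CC1)=[O:5]`, N2 bears a methyl group and is joined by a double bond to the methylene end C1. The third partner of N2 is C4, which bears a trifluoromethyl group and the carbonyl carbon C7. C7 carries a cyclopropyl group and a double bond to O5. Formal charges on this side: plus on N2, minus on C4. The other side is `C[N:2]1[CH2:1][O:5][C:7](C2CC2)=[C:4]1C(F)(F)F`, which has no formal charges. As drawn, from left to right, this step is a ring closure of an acyl azomethine ylide to a 4-oxazoline.

The left side is an open chain. The right side holds a five-membered ring with one nitrogen and one oxygen in it. Going round, its members are N2, C1, O5, C7 and C4, and C4 is bonded back to N2. The one new bond is C1-O5, between the methylene end and the carbonyl oxygen. No bond is gone outright as drawn. N2-C1 drops to a single bond, C7-O5 drops to a single bond, and C4-C7 rises to a double bond. That double bond carries the trifluoromethyl group at C4 and the cyclopropyl group at C7. C1 has two hydrogens and stands between N2 and O5.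

The geometries come from B3LYP-D3(BJ)/def2-SVP and stay the same at both levels; the energies are electronic, in the gas phase; a reaction energy is the difference between the reactant and the product, each at its lowest located minimum. This step's reaction energy reads -15.5 kcal/mol at M06-2X/def2-TZVP and -16.7 kcal/mol at ωB97M-V/def2-TZVP; that is a shift of -1.2 kcal/mol. For this class (55 counted steps), the median shift is -1.2 kcal/mol and eight of ten fall between -1.5 kcal/mol and -0.7 kcal/mol; this step, one of those counted, lies inside that span. With a further step of this class in hand, take 1.2 kcal/mol off the value at M06-2X/def2-TZVP, and the result estimates that step's reaction energy at ωB97M-V/def2-TZVP, usually to within 0.5 kcal/mol, that span's farthest reach from its median; the margin tells how well the one level can stand in for the other in this class, not how accurate either is. Worked on this step, -15.5 kcal/mol less 1.2 kcal/mol makes -16.7 kcal/mol: the value at ωB97M-V/def2-TZVP, to the tenth; without the median shift the two values lie 1.2 kcal/mol apart.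

How often such an estimate holds was counted on some computed cases of the class; for further cases it may hold less often.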